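Question: when fluoride meets a secondary alkyl fluoride, which computed barrier comes out on top, that of the anti elimination or that of the substitution at the secondary carbon, and what distinguishes the two transition states?

Begin with the structures as drawn. The anion is `[F-:6]`, a bare fluoride with a formal negative charge. Its partner is `C[C@H:2]([CH3:1])[F:8]`. Here C2 carries the fluorine F8, one hydrogen and two methyl groups. One of these methyl carbons is C1, and H1 is one of its hydrogens. The fork lies in what F6 reaches for.

On the anti elimination path, `[F-:6].C[C@H:2]([CH3:1])[F:8]>>[FH:6].C[CH:2]=[CH2:1].[F-:8]`, F6 goes to H1. F6-H1 forms, H1-C1 breaks, C2-F8 breaks, and C1-C2 rises to a double bond. The products are `F`, `C=CC` and `[F-]`. On the substitution path, `[F-:6].C[CH:2](C)[F:8]>>C[CH:2](C)[F:6].[F-:8]`, F6 goes to C2 itself. F6-C2 forms and C2-F8 breaks. The product `CC(C)F` is the same molecule as the starting fluoride, with one fluorine exchanged for the other.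

What would one expect from the structures alone? The forecaster reasoned that the two methyl groups on the secondary carbon would leave the incoming anion little room opposite the leaving fluorine. It reasoned that an identity exchange would offer no driving force, and that a poorly polarizable fluoride would find little stabilization at a five-coordinate carbon. The forecaster thought that the terminal hydrogens would stay open to the base. It reasoned that the strong bond from fluorine to hydrogen would be partly made at the saddle point, and that the remaining methyl group would stabilize the developing double bond. The forecaster expected that the elimination would win clearly, with the substitution barrier standing above it by a margin.

For the energies, energies are given in electronic energy at ωB97M-V/def2-TZVP//B3LYP-D3(BJ)/ma-def2-SVP (with p functions on hydrogen) in a conductor-like polarizable continuum model of acetonitrile, unless something else is named, and a barrier is counted from the separated molecules; the geometries were optimised in that medium too. The blind forecast that the anti elimination path would have the lower barrier does not hold: the barrier in electronic energy above the separated molecules at ωB97M-V/def2-TZVP//B3LYP-D3(BJ)/ma-def2-SVP (with p functions on hydrogen) in a conductor-like polarizable continuum model of acetonitrile on the anti elimination path, 25.3 kcal/mol, is higher than that on the substitution at a secondary carbon path, 23.8 kcal/mol. As to the size of the difference, the blind forecast of 5.0 kcal/mol for the gap by which the anti elimination path would lie below the other, both barriers taken in electronic energy above the separated molecules at ωB97M-V/def2-TZVP//B3LYP-D3(BJ)/ma-def2-SVP (with p functions on hydrogen) in a conductor-like polarizable continuum model of acetonitrile, came out 6.5 kcal/mol too large.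

The verdict of the calculation follows from the common zero: the barrier in electronic energy above the separated molecules at ωB97M-V/def2-TZVP//B3LYP-D3(BJ)/ma-def2-SVP (with p functions on hydrogen) in a conductor-like polarizable continuum model of acetonitrile of the anti elimination path lies 1.5 kcal/mol above that of the substitution at a secondary carbon path. At this named level, the substitution at a secondary carbon path is favoured over the anti elimination path, of the paths computed. Only about two thirds of the levels tried name the same winner. At the level of the geometries, the barrier in electronic energy above the separated molecules at B3LYP-D3(BJ)/ma-def2-SVP (with p functions on hydrogen) in a conductor-like polarizable continuum model of acetonitrile on the substitution at a secondary carbon path, 26.2 kcal/mol, and that on the anti elimination path, 26.7 kcal/mol, are about the same.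

Now the energy balance of each path: the reaction energy in electronic energy between the separate, relaxed molecules of the two sides at ωB97M-V/def2-TZVP//B3LYP-D3(BJ)/ma-def2-SVP (with p functions on hydrogen) in a conductor-like polarizable continuum model of acetonitrile on the substitution at a secondary carbon path, 0.0 kcal/mol, is lower than that on the anti elimination path, 18.2 kcal/mol.

How far have the bonds come at each saddle point? A word on the measure: the bond orders are of Wiberg's kind, in the IAO basis, at B3LYP-D3(BJ)/ma-def2-SVP (with p functions on hydrogen). For the elimination, F6-H1 stands at 60% of its change in bond order at the transition state of the anti elimination path, and H1-C1 stands at 63% of its change in bond order. The leaving group comes next: C2-F8 stands at 61% of its change in bond order. For the proton in flight, H1-C1 and F6-H1 are about equally far along at the transition state of the anti elimination path. Over all of them, the three forming and breaking bonds have made 61% of their change in bond order on average at the transition state of the anti elimination path, and the transition state of the anti elimination path is late.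

Turning to the substitution, F6-C2 stands at 38% of its change in bond order at the transition state of the substitution at a secondary carbon path, while C2-F8 stands at 64% of its change in bond order. In the optimised structure, at the transition state of the substitution at a secondary carbon path, F6-C2 is less advanced than C2-F8. Averaged, the two forming and breaking bonds have made 51% of their change in bond order on average at the transition state of the substitution at a secondary carbon path, and the transition state of the substitution at a secondary carbon path is central.

Set side by side, the synchronicity at the transition state of the substitution at a secondary carbon path, 0.74, is smaller than that at the transition state of the anti elimination path, 0.99.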